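What happens when this azide meets this enol ether, and how high is the barrier on the way?

Let us begin with the drawing and go through it atom by atom. Here is the reaction as drawn: `N#CC[N:8]=[N+:7]=[N-:2].CO/[CH:5]=[CH:9]\C>>CO[C@H:5]1[N:2]=[N:7][N:8](CC#N)[C@H:9]1C`. On the left stands the azide, a chain of three nitrogens. N8 carries a cyanomethyl group, which is a methylene carbon bearing a cyano group. N7, in the middle of the chain, carries a formal positive charge. N2, at the other end, carries a formal negative charge and has no substituent at all. N8-N7 and N7-N2 are each drawn as double bonds. Beside the azide stands the alkene partner, with C5 and C9 joined by a double bond. C5 bears a methoxy group through its oxygen, and C9 bears a methyl group. Each of these two carbons also has one hydrogen.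

Now look at the right side of the arrow to see which end goes where. N2 is bonded to C5, the carbon with the methoxy group. N8 is bonded to C9, the carbon with the methyl group. The two ends of the nitrogen chain are thus tied to the two ends of the carbon double bond, and two new bonds appear. Walk around the product: C5, N2, N7, N8, C9 and back to C5, a five-membered ring. In that ring, N7-N2 is drawn as a double bond, just as it is in the azide, and N8-N7 and C9-C5 are drawn as single bonds. The formal charges are gone from the product drawing. The cyanomethyl, methoxy and methyl groups stay on N8, C5 and C9, and the cyano group takes no part in any bond change. At the saddle point between these structures, the reacting atoms form a ring of five atoms.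

Energies are electronic, at B3LYP-D3(BJ)/def2-SVP; the barrier is counted from the complex of the two partners; each number in a solvent rests on single points at the gas-phase geometries and is set against the gas phase; 0.5 kcal/mol or less counts as about the same. For this saddle point the calculation gives a barrier of 22.3 kcal/mol in the gas phase. Acetonitrile lowers the barrier by 1.6 kcal/mol in the conductor-like model and lowers it by 2.3 kcal/mol in SMD. Toluene lowers the barrier by 0.8 kcal/mol in the conductor-like model and lowers it by 1.6 kcal/mol in SMD. In the conductor-like model the barrier comes out 0.8 kcal/mol lower in acetonitrile than in toluene. Charges are IAO charges. The labelled atoms are N8, N7 and N2 of the azide and C5 and C9 of the alkene partner: at them N8-C9 and N2-C5 form, and N8-N7 and C9-C5 each drop to a single bond. The labelled atoms bear 0.28 e less charge, whatever its sign, at the transition state than at the reactant end of the path. Take 100 steps computed alike whose labelled atoms bear over 0.10 e less charge, signs aside, at the transition state: acetonitrile in the conductor-like model lowers the barrier in 31 of them, leaves it about the same in 36 and raises it in 33; this step is among the 31 with the lower barrier; in SMD acetonitrile lowers this step's barrier.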